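`C[S@:7]([CH2:2][CH:6]=[CH2:4])=[N:3]S(=O)(=O)c1cccc([N+](=O)[O-])c1`

The bond C4-N3 has to be made and the bond C2-S7 has to be broken, and nothing else about this step deserves belief until the structures have been read: `C[S@:7]([CH2:2][CH:6]=[CH2:4])=[N:3]S(=O)(=O)c1cccc([N+](=O)[O-])c1>>C[S:7][N:3](S(=O)(=O)c1cccc([N+](=O)[O-])c1)[CH2:4][CH:6]=[CH2:2]`. Start at S7. It carries a methyl group, the chain that begins at C2, and N3. N3 in turn carries a sulfonyl group with a nitro-substituted benzene ring on it. The chain runs from C2 through C6 to C4, and C4 is its terminal alkene carbon. Now the right-hand side. N3 holds three groups: the sulfonyl group, S7 with its methyl group, and C4. The chain now hangs from N3 by C4, and its terminal alkene carbon is C2. So C4-C6 and S7-N3 drop to single bonds and C6-C2 rises to a double bond. The step drawn here, read from left to right, is a [2,3] rearrangement of an allyl sulfilimine to an N-allyl sulfenamide.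

Heights and sequence lie outside any drawing, so each has to be asked for. Unless something else is named, barriers are counted from the minimum at the reactant end of the path and given in electronic energy, in the gas phase, at B3LYP-D3(BJ)/def2-SVP. Charges are IAO charges and bond orders are Wiberg bond orders in the IAO basis.

Where, along the path, does the transition state lie? 46% of the stretch of the path in which the bonds change lies before the transition state. At that point, how far apart do C4 and N3 stand, and how much remains of C2-S7? 46% of the way along the stretch of the path in which the bonds change, the electronic energy at B3LYP-D3(BJ)/def2-SVP in the gas phase lies 7.8 kcal/mol above the minimum at the reactant end of the path; C4-N3 measures 2.36 Å (bond order 0.25), C2-S7 measures 2.41 Å (0.39). How high is the barrier to forming C4-N3 and breaking C2-S7? The calculation gives a 7.8 kcal/mol barrier at B3LYP-D3(BJ)/def2-SVP in the gas phase, in electronic energy, above the minimum at the reactant end of the path. Beside it stands a 19.1 kcal/mol barrier at ωB97M-V/def2-TZVP//B3LYP-D3(BJ)/def2-SVP in the gas phase, in electronic energy, above the minimum at the reactant end of the path.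

Is this transition state early or late, counting C4-N3 and C2-S7? Early or late is judged here by the bond orders: on average the two forming and breaking bonds have come 39% of their way at the transition state (early under 40%, late over 60%), which makes it early; the place on the way, in per cent of the stretch, is a second measure. Which of those two bonds has moved further at the transition state? C2-S7 is further along than C4-N3 at the transition state. Do they change together, or one after the other? Along the path C4-N3 lags behind C2-S7. At which points does each of them reach the middle of its change? C2-S7 reaches half of its change at 43% of the stretch of the path in which the bonds change, and C4-N3 reaches half of its change at 66% of that stretch. The path has a single stage.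

What is left of C2-S7 at the far side of the stretch, and how short has C4-N3 become? 98% of the way along the stretch of the path in which the bonds change, the electronic energy at B3LYP-D3(BJ)/def2-SVP in the gas phase lies 9.9 kcal/mol below the minimum at the reactant end of the path; C4-N3 measures 1.57 Å (bond order 0.89), C2-S7 measures 2.85 Å (0.04). The path goes on beyond the point at 98% of that stretch: the energy there is still 15.1 kcal/mol above the minimum at the product end of the path. The step comes out with a reaction energy of -25.0 kcal/mol at B3LYP-D3(BJ)/def2-SVP in the gas phase, in electronic energy, between the minima at the two ends of the path. Oxidised sulfur needs a larger basis than def2-SVP. This step's reaction energy is better taken from ωB97M-V/def2-TZVP, which on the same geometries gives -15.6 kcal/mol.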